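`C[c:5]1ccc(NC(=O)c2ccc(C(F)(F)F)nc2)c[c:4]1[NH:3][C:1](=[O:7])[c:8]1cnc2ccc[n:6]n21`

A: At one end of the amide, C1 carries O7 and a fused bicycle of imidazole and pyridazine rings, joined through C8. N6 sits in the pyridazine ring, beside the bridgehead nitrogen bonded to C8. At the other end, N3 carries H3 and a benzene ring through C4, with a methyl group on the neighbouring C5. Opposite C5, that ring bears another amide, which leads on to a pyridine ring with a trifluoromethyl group.

B: Here is the whole molecule: `C[c:5]1ccc(NC(=O)c2ccc(C(F)(F)F)nc2)c[c:4]1[NH:3][C:1](=[O:7])[c:8]1cnc2ccc[n:6]n21`. The moving part is C1-N3. The motion is a turn about the bond from carbon to nitrogen in an N-aryl amide.

A: The atoms to follow are O7, H3, C4 and N6. Behind both geometries and energies stands the neural network potential OrbMol v2.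

B: The forecaster saw the drawing, the type of step and a note on the start, and no number. It reasoned that H3 pointed at N6 in the start, in an internal hydrogen bond that held the amide in the plane of the heteroaryl and added to the usual trans preference. It judged that the end form gave up that contact and that the aryl ring, pressed against the heteroaryl face, had to twist, with the methyl on C5 adding little. It then summed the intrinsic cis penalty, the lost hydrogen bond and some lone-pair repulsion into a clearly uphill step. For the barrier, it reasoned that the anilide nitrogen shared its lone pair with the ring and that the electron-rich heteroaryl donated into the carbonyl, both weakening the partial double bond, and it added the cost of breaking the hydrogen bond on the way up. At the transition state, it pictured resonance lost, the nitrogen pyramidalised and C1-N3 stretched.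

A: What did the calculation give for the energies?

B: The measure is gas-phase electronic energy, from the starting minimum, except where stated. The path crosses a barrier of 17.5 kcal/mol in electronic energy. The path started from a single starting conformer. The calculation also gives a free energy barrier of 16.2 kcal/mol at 298 K and one atmosphere (low modes treated after Grimme). The second minimum sits 2.6 kcal/mol above the first in electronic energy. The free energy of the step at 298 K comes to 2.4 kcal/mol. The second minimum faces a barrier of 14.9 kcal/mol in electronic energy for the way back.

A: How did the forecast fare on those?

B: The guess for the barrier in electronic energy, 19.0 kcal/mol, lay 1.5 kcal/mol too high. The guess for end minus start in electronic energy, 8.0 kcal/mol, was 5.4 kcal/mol too high.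

A: What happens at the amide itself?

B: The side of O7 is held by C4 in the first minimum and by H3 in the second minimum. At the transition state C4 and H3 straddle the carbonyl plane and lean toward O7. At the saddle point the torsion angle O7-C1-N3-H3 comes to 79°; it is about -170° in the first minimum and about 10° in the second minimum. The dihedral angle O7-C1-N3-C4 moves from about -5° through -61° at the saddle to about -160°. C1-N3 passes from 1.36 Å in the first minimum to 1.43 Å at the saddle point and to 1.38 Å in the second minimum. On the axis at the saddle point the forecaster gave 1.44 Å, which is 0.01 Å too long. C1-O7 reads 1.20 Å at the saddle point, against 1.22 Å in the first minimum and 1.22 Å in the second minimum.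

A: What becomes of the contact between H3 and N6?

B: The distance H3···N6 comes to 3.5 Å at the saddle, against 2.0 Å in the first minimum and 4.0 Å in the second minimum.

A: Do the neighbouring bonds stay still?

B: C4-N3 turns as well on the way. The twist about C4-N3 (zero when flat) moves from about 60° through about 30° at the transition state to about 30°. C1-C8 turns as well on the way. C1-C8 runs from 1.48 Å through 1.46 Å at the saddle point to 1.48 Å. OrbMol v2 stands in for ωB97M-V/def2-TZVPD.

A: And the geometry at N3?

B: The total of the bond angles around N3 moves from 359° through about 350° at the transition state to 359°. Only one of the two paths over the top was calculated.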